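`CC(=O)/[CH:9]=[N+:2](/C)[O-:1].C[C:8]([N+](=O)[O-])=[CH2:3]>>CC(=O)[C@@H:9]1[N:2](C)[O:1][CH2:3][C@@:8]1(C)[N+](=O)[O-]`

`C/[CH:9]=[N+:2](/C)[O-:1].C[C:8]([N+](=O)[O-])=[CH2:3]>>C[C@@H:9]1[N:2](C)[O:1][CH2:3][C@@:8]1(C)[N+](=O)[O-]`

The pair shown is made of two reactions of a single class: each time, from left to right as drawn, a 1,3-dipolar cycloaddition of a nitrone to an alkene.

One group distinguishes the two reactions: on C9 of the nitrone the acetyl member carries an acetyl group, bonded through its carbonyl carbon, and the methyl member carries a methyl group. In each member the left-hand side holds two separate molecules. One is the nitrone, with a double bond C9-N2, a methyl group on N2 and O1 bonded to N2; N2 bears a formal positive charge and O1 a formal negative charge. The other, the same molecule in both members, is an alkene with a double bond C8-C3, where C8 bears a methyl group and a nitro group and C3 is a methylene end. The right-hand side holds one molecule, with a ring of five atoms: C9, N2, O1, C3 and C8. Two bonds form in each member, C9-C8 and O1-C3. C9-N2 drops to a single bond, and so does C8-C3. The formal charges on N2 and O1 are gone. The varied group stands directly on C9, an atom whose bonds change, on the left-hand side and on the right-hand side alike.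

Two reaction energies within 1.0 kcal/mol of each other are too close to call; otherwise the more negative one is named as the lower; one definition serves both members: right-hand side less left-hand side, taken between the separate, relaxed molecules of the two sides; the same structures, those optimised at B3LYP-D3(BJ)/def2-SVP, are used at both levels; the four reaction energies are electronic energies, computed for the gas phase.

For the reaction energy at B3LYP-D3(BJ)/def2-SVP the calculation returns -24.5 kcal/mol for the acetyl member and -26.4 kcal/mol for the methyl member: the methyl member is lower in reaction energy by 1.9 kcal/mol.

Taken at B3LYP-D3(BJ)/def2-TZVP, the reaction energy is -16.7 kcal/mol in the acetyl member's case and -18.2 kcal/mol in the methyl member's; the difference comes to 1.5 kcal/mol, and the lower value belongs to the methyl member.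

The methyl member's reaction energy less the acetyl member's equals the energy of an exchange on paper, in which the methyl member's reaction runs forwards and the acetyl member's backwards.

From B3LYP-D3(BJ)/def2-SVP to B3LYP-D3(BJ)/def2-TZVP, +7.8 kcal/mol is the shift of the acetyl member's reaction energy and +8.2 kcal/mol that of the methyl member's; that takes the difference from -1.9 kcal/mol to -1.5 kcal/mol: a change of 0.4 kcal/mol.

Within the class (542 counted pairs from 654 reactions), the median shift of a reaction energy is 7.4 kcal/mol in size, the median change of a difference 0.6 kcal/mol; eight in ten differences change by 1.2 kcal/mol or less; 389 pairs can be ranked at B3LYP-D3(BJ)/def2-SVP, and at B3LYP-D3(BJ)/def2-TZVP the ranking is unchanged in 358, reversed in none and lost, as too close, in 31; this pair is one of the pairs counted for the class.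

In the case of one more pair from this class, no correction is applied: the difference at B3LYP-D3(BJ)/def2-SVP is taken over at B3LYP-D3(BJ)/def2-TZVP, and eight times out of ten that misses by 1.2 kcal/mol or less; the lower member stays the lower in 358 of 389 pairs that can be ranked; single reaction energies are shifted at least twice as much, 7.4 kcal/mol against 0.6 kcal/mol in the median; the counts compare one setting with the other and give no verdict on either level.

The rule, applied to this pair, misses by 0.4 kcal/mol, within the 1.2 kcal/mol allowed; at B3LYP-D3(BJ)/def2-SVP as at B3LYP-D3(BJ)/def2-TZVP, the lower reaction energy belongs to the methyl member.

How often such an estimate holds was counted on some computed cases of the class; for further cases it may hold less often.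

For steps of this kind the more reliable ωB97M-V/def2-TZVP puts the reaction energy about 12 kcal/mol lower than B3LYP-D3(BJ)/def2-TZVP does.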